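Notes to self. What the forecaster could see: the structures, the bonds that change, the level and the medium. What it could not see: any number from the calculation.

The step as drawn: `c1(-c2nc(c(s2)-c2ccccc2)/[NH+:6]=[C:4](/c2ccc(F)cc2)C)ccccc1.[cH:3]1cc[nH:7][c:5]1C.c1cccc(OP(=O)(Oc2ccccc2)[O-])c1>>C1[C@H:3]([C@@:4]([NH:6]c2nc(sc2-c2ccccc2)-c2ccccc2)(C)c2ccc(cc2)F)[C:5](C)=[NH+:7]C=1.P(Oc1ccccc1)(Oc1ccccc1)(=O)[O-]`

In kind, the step is an addition of an indole or pyrrole to an iminium ion, with a phosphate beside both.

Reading the drawing: in the substrate, C4 carries a methyl group and a fluorophenyl ring and is double-bonded to N6, which bears the positive charge. In the pyrrole, C3 is the ring carbon next to C5, and C5 bears the methyl group. C4-C3 is the one bond that forms. In the product, C4-N6 is a single bond, C3 carries a hydrogen, and C5-N7 is a double bond with the positive charge on N7. The diphenyl phosphate is drawn on both sides.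

Now the forecast. The forecaster pictured the step inside an organized ion pair. The forecaster reasoned that several features should raise the barrier. It argued that C4 would become a fully substituted center and that its aryl ring would stabilize the cation. The forecaster thought that the phosphate would temper the iminium by pulling on its proton. It expected attack at C3 to be less favorable than attack at the carbon alpha to nitrogen. The forecaster reasoned that the pyrrole ring would be dearomatized, so the product should lie uphill of the reactants. Against all this, the forecaster judged the pyrrole a strong nucleophile. It argued that a cation-neutral combination preorganized by the anion should keep the barrier in check. The forecaster concluded that an uphill step should have a somewhat late transition state with the forming bond advanced. The forecaster thought that the groups on C4 would keep that bond from being very short.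

Now the calculation.

Both geometries and energies were produced by the neural network potential OrbMol v2.

The measure is gas-phase electronic energy, from the minimum at the start of the path, unless noted; at the reactant end the molecules form a single complex.

For the step as a whole, the calculation finds a reaction energy that comes to 12.8 kcal/mol from one end of the path to the other, where the products remain together as an ion pair.

The climb to the saddle point comes with a barrier that comes to 16.9 kcal/mol. The path was traced from one starting conformer.

The blind guess of 16.0 kcal/mol for the barrier came out 0.9 kcal/mol too low.

Next, the geometry of the saddle point. The bond orders are Wiberg values, by GFN2-xTB.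

The new carbon-carbon bond has a bond order of 0.47 for C4-C3 at the transition state. Three further bonds show a bond order of 1.25 for C4-N6, a bond order of 1.19 for C3-C5 and a bond order of 1.45 for C5-N7.

As for distances, the product has C4-C3 measuring 1.61 Å at the end of the path. The saddle point has a C4-C3 distance of 1.96 Å at the transition state.

The forecast of 2.08 Å for C4-C3 ended up 0.12 Å too long. The potential was fitted to ωB97M-V with def2-TZVPD. A correction fitted to DFT on related steps raised the energy of the saddle point by four tenths of a kcal/mol.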